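The step is drawn as `[CH2:7]=[N+:8]=[N-:4].CCN(C)[C:2]#[N:5]>>CCN(C)[C:2]1=[N:5][N:4]=[N:8][CH2:7]1`. On the left, C7 is a methylene end carrying only hydrogens, joined to N8, and N8 is joined to the terminal N4. As drawn, N8 bears a formal positive charge and N4 a formal negative one. In the other molecule, C2 is the carbon of a cyano group, triple-bonded to N5. Next to C2 stands an amine nitrogen with one methyl and one ethyl group, and it stays on C2 in the product.

The step drawn here, read from left to right, is a 1,3-dipolar cycloaddition of a diazo compound to a nitrile.

Partner A is `[CH2:7]=[N+:8]=[N-:4]`, which bears N4, C7 and N8, and partner B is `CCN(C)[C:2]#[N:5]`, which bears C2 and N5.

What has to change? The product is a ring of five atoms. C7-C2 forms and N4-N5 forms, and these two new bonds close it. In the drawing, C7-N8 drops to a single bond, C2-N5 goes from triple to double, and N8-N4 is double on both sides.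

Does this happen in one passage, or does an intermediate lie on the way? Along the path the bonds change in one stage.

How close are the reacting ends at the saddle point? The optimised structure has C7-C2 at 2.09 Å and N4-N5 at 2.32 Å at the transition state. The finished ring has a C7-C2 distance of 1.50 Å at the product end of the path and an N4-N5 distance of 1.40 Å.

How much bonding do those distances carry? The bond orders are of Wiberg's kind, in the IAO basis and the charges are IAO charges, at B3LYP-D3(BJ)/def2-SVP. The bond order of N4-N5 at the transition state, 0.25, is smaller than that of C7-C2, 0.39. Among the multiple bonds of the two partners, the structure has a C7-N8 bond order of 1.22 at the transition state, a C2-N5 bond order of 2.38 and an N8-N4 bond order of 2.39.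

Where, then, does this point lie between reactants and product? C7-C2 stands at 39% of its change in bond order, and N4-N5 stands at 22% of its change in bond order. Over the pair, the two forming bonds have made 30% of their change in bond order on average. The transition state is early.

Which partner gives electrons on the way to this point? Partner A has given up 0.18 e of charge at the transition state, and partner B has taken up 0.18 e of charge at the transition state.

What does it cost to bend each molecule into its shape at the saddle point? Energies are given in electronic energy at PBE0-D3(BJ)/def2-TZVP//B3LYP-D3(BJ)/def2-SVP in the gas phase, unless something else is named, and a barrier is counted from the separated molecules. The electronic distortion energy of partner B at B3LYP-D3(BJ)/def2-SVP in the gas phase, 15.0 kcal/mol, is smaller than that of partner A, 18.6 kcal/mol. Set against the interaction of the bent partners, the 18.6 kcal/mol of electronic energy to distort partner A, the 15.0 kcal/mol of electronic energy to distort partner B and the electronic interaction energy of -15.5 kcal/mol between them add up to the barrier of 18.1 kcal/mol in electronic energy above the separated molecules at B3LYP-D3(BJ)/def2-SVP in the gas phase.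

How high is the barrier at the final energies? The step has a barrier of 18.7 kcal/mol in electronic energy above the separated molecules at PBE0-D3(BJ)/def2-TZVP//B3LYP-D3(BJ)/def2-SVP in the gas phase.

And where does the step end? The ring closes the path with a reaction energy in electronic energy between the separate, relaxed molecules of the two sides at PBE0-D3(BJ)/def2-TZVP//B3LYP-D3(BJ)/def2-SVP in the gas phase that comes to -31.1 kcal/mol.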